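In `C/[N:7]=[N+:6](\C)[N-:4]C(=O)C(F)(F)F` a methyl group sits on N7, a second methyl group on N6 and a trifluoroacetyl group on N4; in `C[Se][CH:3]=[CH2:8]` a methylseleno group and one hydrogen sit on C3, and two hydrogens on C8. The reaction as drawn is `C/[N:7]=[N+:6](\C)[N-:4]C(=O)C(F)(F)F.C[Se][CH:3]=[CH2:8]>>C[Se][C@@H:3]1[N:7](C)[N:6](C)[N:4](C(=O)C(F)(F)F)[CH2:8]1`. As drawn, from left to right, this step is a 1,3-dipolar cycloaddition of an azimine to an alkene. The azimine is a chain of three nitrogens, with a double bond between N7 and N6, a formal positive charge on the middle atom N6 and a formal negative charge on N4, whose other neighbour is the carbonyl carbon of the acyl group. The alkene has two different ends: C3 carries selenium, whereas C8 is a methylene end. Each end of the nitrogen chain meets one end of the alkene: the bond N7-C3 forms between the methyl-bearing nitrogen and the selenium-bearing carbon, and the bond N4-C8 forms between the acylated nitrogen and the methylene carbon. N7-N6 drops to a single bond, and C3-C8 drops to a single bond. The formal charges on N6 and N4 are absent from the drawn product `C[Se][C@H:3]1[CH2:8][N:4](C(=O)C(F)(F)F)[N:6](C)[N:7]1C`, a five-membered ring made of C3, N7, N6, N4 and C8. C3 is a stereocentre as drawn. As its zero a barrier has the separated molecules; the barriers told here are electronic energies, all at B3LYP-D3(BJ)/def2-SVP; the geometries are those optimised in the gas phase, and a solvent model enters by single-point energies on them. This step's barrier stands at 3.0 kcal/mol in the gas phase and at 6.4 kcal/mol in a conductor-like polarizable continuum model of toluene, and the shift is +3.4 kcal/mol. Across the 203 steps counted in this class, eight of ten shifts lie from +1.0 kcal/mol to +3.5 kcal/mol, around a median of +2.3 kcal/mol; this step is one of the counted; it lies within that span. Should a further step of the class come up, the barrier in the conductor-like model of toluene is estimated as the one in the gas phase plus 2.3 kcal/mol, the margin being 1.3 kcal/mol (so far does the span reach from its median); the margin speaks of the shift alone and leaves open whether the continuum model is right; more than half of the median shift is margin here (1.3 kcal/mol of 2.3 kcal/mol): the direction carries to a further step, the size much less so. On the present step 3.0 kcal/mol plus 2.3 kcal/mol comes out at 5.3 kcal/mol, while the conductor-like model of toluene gives 6.4 kcal/mol, a distance of 1.1 kcal/mol, inside the margin; the barrier in the gas phase, left as it is, lies 3.4 kcal/mol from the value computed in the conductor-like model of toluene. This step's gas-phase barrier is better taken from ωB97M-V/def2-TZVP, which on the same geometries gives 11.4 kcal/mol.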